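Start from the drawing, `C[C:1](Cl)=[C:3]=O.CCC[CH:7]=[O:2]>>CCC[C@@H:7]1[C@:1](C)(Cl)[C:3](=O)[O:2]1`. A chlorine and a methyl group sit on C1, and nothing else does: its remaining bond is a double bond to C3. C3 carries no further group, just a terminal oxygen on a second double bond, and this chain of carbon, carbon and oxygen makes the molecule a ketene. Its partner is butanal, a plain aldehyde. C7 is the aldehyde carbon, with one hydrogen and a straight propyl chain on it, and O2 is the oxygen double-bonded to C7. Two bonds form between the molecules: C1 joins C7 in the new bond C1-C7, and C3 joins O2 in the new bond C3-O2. In the same step C1-C3 drops to a single bond and C7-O2 drops to a single bond. What is new in the product is a ring of four atoms, one of them oxygen. C3 now bears the ring's carbonyl oxygen, and C1 and C7 are each drawn as a stereocentre with a fixed configuration.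

43 reactions that we have computed ourselves make up a card (the numbers of one class's reactions, counted together) of this reaction's class: each is, as drawn, a [2+2] cycloaddition of a ketene with a carbonyl compound to a beta-lactone; without exception they pair dichloroketene, or a ketene with a methyl group and a further group on its end carbon, with an aliphatic aldehyde. Measured from the separated molecules, every barrier here is an electronic energy at ωB97M-V/def2-TZVP//B3LYP-D3(BJ)/def2-SVP in the gas phase. The card's barriers have a median of 20.5 kcal/mol; eight of ten lie between 14.8 kcal/mol and 26.1 kcal/mol. With each member left out in turn, the median of the others misses its barrier by 3.4 kcal/mol on the mean and comes within two kcal/mol for 37% of them. Estimated from the other members alone, this reaction's barrier is 20.3 kcal/mol. Computed for this reaction itself, the barrier is 22.1 kcal/mol. The range of eight in ten of the card's barriers has this one inside it. 1.8 kcal/mol too low: so the estimate came out, a miss smaller than the card's mean error of 3.4 kcal/mol. At the saddle point, C1-C7: between 2.11 Å and 2.60 Å in eight of ten of the card's reactions, 2.39 Å by the card's estimate, 2.62 Å in the calculation; C3-O2: between 1.58 Å and 2.08 Å in eight of ten of the card's reactions, 1.86 Å by the card's estimate, 1.57 Å in the calculation.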